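The question asks which bonds change, and between which atoms, in the step `COc1ccc[c:4]([O:7]/[C:6](C)=[N:9]/C)c1>>COc1ccc[c:4]([N:9](C)[C:6](C)=[O:7])c1`, and what barrier the step has. As drawn, from left to right, this step is a Chapman rearrangement.

In the reactant, C4 is a carbon of a benzene ring, and a methoxy group stands on the ring carbon meta to it. Both ring neighbours of C4 carry hydrogen, so neither bears a substituent. C4 carries O7, the one atom that links the ring to the side chain. O7 is singly bonded to C6, which also carries a methyl group and a double bond to N9. N9 bears a methyl group of its own and has no bond to the ring in the reactant. The product is an amide: N9 is bonded to C4, to C6 and to its methyl group, and O7 is the carbonyl oxygen on C6. At the ring carbon, C4-N9 forms and C4-O7 breaks. At C6, O7-C6 rises to a double bond and C6-N9 drops to a single bond.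

The structures are the gas-phase ones throughout, and a solvent model is laid on them in single-point calculations; every barrier is taken from the reactant at its lowest located minimum; every barrier here is an electronic energy at B3LYP-D3(BJ)/def2-SVP. This step's barrier is 41.4 kcal/mol in the gas phase and 39.3 kcal/mol in a conductor-like polarizable continuum model of toluene: a change of -2.1 kcal/mol. Among the steps counted for the class, 151 in all, the shifts centre on a median of -1.1 kcal/mol, with eight of ten inside -1.9 kcal/mol to -0.6 kcal/mol; this step belongs to those counted and lies below that span. Turning to a further step of this class, take 1.1 kcal/mol off its barrier in the gas phase to estimate the one in the conductor-like model of toluene, the margin being 0.8 kcal/mol (so far does the span reach from its median); no error of a continuum model is in that margin, only the spread of the shift; at 0.8 kcal/mol the margin is over half of the median's 1.1 kcal/mol: the rule says which way the barrier shifts rather than how far. Taking this step as the case, 41.4 kcal/mol less 1.1 kcal/mol is 40.3 kcal/mol, and the calculation in the conductor-like model of toluene has 39.3 kcal/mol, a distance of 1.0 kcal/mol, outside the margin; the barrier in the gas phase, left as it is, lies 2.1 kcal/mol from the value computed in the conductor-like model of toluene.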